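Let us take this case from what the forecaster could see. It had the drawn structures, the list of bonds that change, and nothing from any calculation. The reactant is `CCNC(C)(C)C=O`, written with labels as `CC(C)([CH:8]=[O:7])[NH:9][CH2:6][CH3:2]`. The products are `CC1(C)NC1O` and `C=C`.

What can you read off the drawings yourself? The nitrogen N9 carries an ethyl group made of C6 and C2, and H2 sits on C2. The aldehyde group is C8 and O7. Between the reactant and the products N9-C8 forms and O7-H2 forms, while C2-H2 breaks and C6-N9 breaks. C8-O7 drops to a single bond, and C6-C2 rises to a double bond. The reacting atoms make a ring of six at the saddle point, and the product ring has three members.

How did the forecaster reason from there? The forecaster reasoned that giving up an ordinary carbon-hydrogen bond and a carbon-nitrogen single bond in one cyclic event should be costly. It reasoned that the small nitrogen ring would have to be paid for at the saddle point, while the alkene would be only partly made there. The forecaster thought the two methyl groups would help ring closure somewhat, but it expected them to leave the outcome unchanged. The forecaster judged ethylene to be a poor fragment to expel, so it expected a late transition state. For the geometry it expected C6-N9 to be stretched beyond a normal single bond, and it expected N9-C8 to be long but engaged.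

Now the calculation, geometry first. The saddle point shows lengths of 1.96 Å for N9-C8 and 1.32 Å for O7-H2 and 1.30 Å for C2-H2 and 2.39 Å for C6-N9 at the transition state.

How far has each bond come? A word on definitions: the bond orders are of Wiberg's kind, in the IAO basis and the charges are IAO charges, at B3LYP-D3(BJ)/def2-SVP on the data set's geometries. On the breaking bond at nitrogen and the forming one: C6-N9 stands at 68% of its change in bond order at the transition state, and N9-C8 stands at 47% of its change in bond order. On the hydrogen's two bonds: C2-H2 stands at 48% of its change in bond order, and O7-H2 stands at 41% of its change in bond order. For the four as a group, on average the four forming and breaking bonds stand at 51% of their change in bond order. The calculation also gives a synchronicity of 0.89 at the transition state.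

Next, how high is the barrier? A convention is needed here: what follows is electronic energy at B3LYP-D3/TZVP in the gas phase wherever nothing else is named, with each barrier counted from the reactant as the data set optimised it on its own. The RGD1 data set reports no path followed from this saddle point at a DFT level; it assigned the saddle point to this reaction with a trained classifier; the energies, at B3LYP-D3/TZVP, are the set's own, and the bond orders and charges are ours, at B3LYP-D3(BJ)/def2-SVP on the set's geometries. The calculation gives a 77.5 kcal/mol barrier in electronic energy at B3LYP-D3/TZVP in the gas phase (above the reactant as the data set optimised it on its own). Between the two sides it gives a reaction energy of 36.2 kcal/mol in electronic energy at B3LYP-D3/TZVP in the gas phase (between the molecules of the two sides, each as the data set optimised it on its own). For the way back it gives a reverse barrier in electronic energy at B3LYP-D3/TZVP in the gas phase (above the separate products, each as the data set optimised it on its own) that comes to 41.3 kcal/mol.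

That leaves the verdicts, item by item. On the barrier: the blind forecast of 52.0 kcal/mol for the barrier in electronic energy at B3LYP-D3/TZVP in the gas phase (above the reactant as the data set optimised it on its own) came out 25.5 kcal/mol too low. On the forming bond at nitrogen: the blind forecast of 1.95 Å for N9-C8 at the transition state came out 0.01 Å too short, which counts as a hit. On the breaking bond at nitrogen: the forecast of 2.10 Å for C6-N9 came out 0.29 Å too short. On the position of the saddle point: the blind forecast that the transition state would be late does not hold: this is a central transition state.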